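`C[C:1]#[N+:7][O-:9].FC(F)(F)Oc1ccc([C:5]#[N:4])cc1>>C[c:1]1[n:7][o:9][c:5](-c2ccc(OC(F)(F)F)cc2)[n:4]1`

`[CH:1]#[N+:7][O-:9].FC(F)(F)Oc1ccc([C:5]#[N:4])cc1>>FC(F)(F)Oc1ccc(-[c:5]2[o:9][n:7][cH:1][n:4]2)cc1`

Each of the two reactions drawn here, read from left to right, is a 1,3-dipolar cycloaddition of a nitrile oxide to a cyano group.

Same in both reactions: the partner with the cyano group. It is a benzene ring with a trifluoromethoxy group on one ring carbon and the cyano group, C5 triple-bonded to N4, on the ring carbon para to it. Also the same is the reacting chain of the nitrile oxide: C1 triple-bonded to N7, and N7 singly bonded to O9, with the formal plus charge on N7 and the formal minus charge on O9.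

Two bonds form, and they are the same two in each reaction: C1-N4 and O9-C5. No bond breaks as drawn. C1-N7 and N4-C5 are triple bonds in the reactants and ring bonds in the product. Walking round the new ring gives C1, N7, O9, C5, N4, so five ring atoms, with two nitrogens and one oxygen among them.

The one change is the group on C1: a methyl group in the methyl member, a hydrogen atom in the hydrogen member. Note for later: that group stands directly on a reacting atom, one that gains a bond, namely C1-N4. The trifluoromethoxy group is further off, on the benzene ring attached to C5.

Products: the methyl member ends with the five-membered ring carrying methyl on C1, the hydrogen member with the same ring carrying hydrogen on C1. In both, C5 of that ring holds the benzene ring with its trifluoromethoxy group.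

The numbers compared are electronic energies in the gas phase; either member's barrier starts from the separated molecules; two barriers that lie 1.0 kcal/mol or less apart count as too close to call; no structure is optimised anew for either level: the geometries are those of B3LYP-D3(BJ)/def2-SVP.

For the methyl member the barrier at B3LYP-D3(BJ)/def2-SVP is 9.5 kcal/mol, for the hydrogen member it is 11.8 kcal/mol: the methyl member has the lower barrier, by 2.3 kcal/mol.

At B3LYP-D3(BJ)/def2-TZVP, the methyl member has a barrier of 12.0 kcal/mol and the hydrogen member one of 14.1 kcal/mol, a gap of 2.1 kcal/mol with the methyl member as the lower.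

The change from B3LYP-D3(BJ)/def2-SVP to B3LYP-D3(BJ)/def2-TZVP moves the methyl member's barrier by +2.5 kcal/mol and the hydrogen member's by +2.3 kcal/mol: the gap (the hydrogen member's barrier less the methyl member's) goes from +2.3 kcal/mol to +2.1 kcal/mol and so moves by 0.2 kcal/mol.

Over 60 counted pairs, made of 45 reactions of this class, the sizes of the moves have these medians: 2.6 kcal/mol for a barrier, 0.3 kcal/mol for a gap; for eight of ten gaps the move is 0.6 kcal/mol or less; counted over the 44 pairs whose gap is called at B3LYP-D3(BJ)/def2-SVP: the same order at B3LYP-D3(BJ)/def2-TZVP in 41, the other order in none, too close to call in 3; this pair is one of those counted.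

With a further pair of the class in view, the gap at B3LYP-D3(BJ)/def2-SVP stands for the gap at B3LYP-D3(BJ)/def2-TZVP, give or take 0.6 kcal/mol in eight cases of ten; a barrier by itself moves by 2.6 kcal/mol in the median, at least twice as far as a gap (0.3 kcal/mol); none of these numbers says how accurate either level is.

Worked on this pair: a move of 0.2 kcal/mol, within the allowance of 0.6 kcal/mol; the methyl member has the lower barrier at B3LYP-D3(BJ)/def2-SVP and at B3LYP-D3(BJ)/def2-TZVP alike: the order holds.

How often such an estimate holds was counted on some computed cases of the class; for further cases it may hold less often.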